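In the step `O=[C:2]([CH:3]=[N+:5]=[N-:6])[CH2:4]COC(F)(F)F>>[N:6]#[N:5].O=[C:2]=[CH:3][CH2:4]COC(F)(F)F`, the groups at the reacting atoms can be read straight from the drawing. C2 is a carbonyl carbon: it carries the oxygen atom and is bonded to C3 on one side and to C4 on the other. C3 carries one hydrogen and the diazo group, a chain that runs from C3 to N5 to N6, with a formal positive charge on N5 and a formal negative charge on N6. C4 is a methylene carbon. Its other carbon neighbour is a second methylene carbon, which carries an oxygen atom, and that oxygen carries the trifluoromethyl group.

What stands at the two ends? The left side holds one molecule, the diazo ketone `[N-]=[N+]=CC(=O)CCOC(F)(F)F`. The right side holds two, dinitrogen `N#N` and the ketene `O=C=CCCOC(F)(F)F`.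

As drawn, from left to right, this step is a Wolff rearrangement.

Which bonds change? One bond forms and two break. The new bond is C4-C3, which joins the methylene carbon to the carbon that carried the diazo group. C4-C2 breaks, and C3-N5 breaks as well, which releases N5 and N6 as dinitrogen. Two further bonds change their order in the same step: C2-C3 rises to a double bond, and N5-N6 rises to a triple bond.

What becomes of the carbon skeleton? In the reactant the chain runs C4, C2, C3, with C2 in the middle. In the ketene it runs C2, C3, C4, with C3 in the middle. C2 keeps its oxygen atom and ends as the central carbon of the ketene, doubly bonded to that oxygen and to C3. C3 keeps its hydrogen.

What travels with C4? The whole side chain does: its two hydrogens, the second methylene carbon, the oxygen atom and the trifluoromethyl group. The bonds within that chain stand on neither side of the list of changes, and the oxygen atom sits on the neighbour of C4 in both the reactant and the ketene.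

The calculation follows the path from its saddle point down to the diazo ketone at one end and to dinitrogen and the ketene at the other. Where between those ends do C4-C3, C4-C2 and C3-N5 stand at the saddle point?

How far a bond has come means the share that it has made of its change in Wiberg bond order between the path's two ends; energies are electronic, at B3LYP-D3(BJ)/def2-SVP, in the gas phase, counted from the minimum at the reactant end of the path. This step's barrier is 44.9 kcal/mol and its reaction energy -23.4 kcal/mol. The saddle point has C4-C3 at 2.21 Å (bond order 0.19), C4-C2 at 1.60 Å (bond order 0.79) and C3-N5 at 2.21 Å (bond order 0.20).

At the saddle point the three forming and breaking bonds have come 41% of their way on the mean; its class, 90 steps computed alike, has a median of 40%, with eight of ten from 39% to 41%: this step lies at the upper edge of that span, within a point of its end. These steps split at their median reaction energy, -23.2 kcal/mol: the more downhill half has its saddle points at a median of 40%, the other half at 40%: within a point of each other: in this class the two halves do not part; this step is of the more downhill half. Its class beside two others computed alike, in the order of their median reaction energies; each gives that median and the median of how far the bonds have come at the saddle points: a 1,3-dipolar cycloaddition of a nitrile ylide to an alkene, 166 steps: -61.9 kcal/mol, 23%; this step's class, 90 steps: -23.2 kcal/mol, 40%; an electrocyclic ring opening of a cyclobutenone to a vinylketene, 632 steps: -1.5 kcal/mol, 59%. Within one point of the median of this step's class: there lie eight of ten or more of its steps, and so much a next step of the class has to allow for. With the geometries unchanged, a better level, ωB97M-V/def2-TZVP, gives this step a barrier of 34.7 kcal/mol and a reaction energy of -33.6 kcal/mol. At ωB97M-V/def2-TZVP the median reaction energy for this step's class would be about -33 kcal/mol in place of -23.2 kcal/mol. At ωB97M-V/def2-TZVP the median reaction energy for the 1,3-dipolar cycloaddition of a nitrile ylide to an alkene would be about -70 kcal/mol in place of -61.9 kcal/mol.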